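`[RhH2+:1]<-1<-2(<-[OH:8]C)(<-[CH2:4]=[CH:7]1c1[n:6]c(no1)-c1ccc(cc1)OC)<-[P:5](c1ccccc1)(c1ccccc1)CC[P:3]2(c1ccccc1)c1ccccc1`

I begin next to the metal. Rh1 holds H1 and a second, unnamed hydrogen. It holds the alkene carbons C4 and C7 side-on. It also holds an oxygen that carries H8 and a methyl group, and the phosphorus atoms P3 and P5. Each phosphorus carries a pair of phenyl rings. A chain of carbons ties P3 to P5 and completes a five-membered ring through Rh1. C7 carries another five-membered ring, aromatic, with oxygen and a pair of nitrogens, N6 among them. That ring bears a methoxyphenyl group.

Here is the step. `[RhH2+:1]<-1<-2(<-[OH:8]C)(<-[CH2:4]=[CH:7]1c1[n:6]c(no1)-c1ccc(cc1)OC)<-[P:5](c1ccccc1)(c1ccccc1)CC[P:3]2(c1ccccc1)c1ccccc1>>[RhH+:1]<-1(<-[OH:8]C)([C@H:7](c2[n:6]c(-c3ccc(OC)cc3)no2)[CH3:4])<-[P:3](c2ccccc2)(CC[P:5]1(c1ccccc1)c1ccccc1)c1ccccc1`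

I read the notation first. An arrow in the drawing marks a ligand atom that lends electrons to the metal, and arrows from neighbouring carbons stand together for one side-on hold. The source of the energies and geometries is OrbMol v2, which is a neural network potential. The ligands on Rh1 at the start include bis(diphenylphosphino)ethane and methanol. The complex carries a single positive charge overall, and no counterion was included. Now I name the event. The change drawn is an insertion of an alkene into one rhodium-hydrogen bond of a cationic dihydride. I follow H1, C4 and C7, the atoms that move. In the end drawing C4 is a methyl carbon and C7 sits on Rh1 by a single bond. C4-H1 forms while Rh1-H1 and Rh1-C4 turn into an agostic contact.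

The drawing leaves me some questions. How does the alkene sit at the start? At the start the alkene is already lined up with the bond from Rh1 to H1. Where does H1 finish? The drawing omits it, but at the end H1 and C4 are still held by Rh1, an agostic contact. Does H8 reach N6 on the ring? H8···N6 is 1.7 Å at all three points. Do other arrangements around Rh1 enter? Forms with the ligands rearranged were not computed.

I take the shape now, starting with the atom in transit. Rh1-H1 is 1.58 Å in the starting form, 1.63 Å at the top of the barrier and 1.95 Å in the final form. At the top of the barrier Rh1-C4 measures 2.23 Å; it is 2.24 Å in the starting form and 2.39 Å in the final form. The angle Rh1-H1-C4 passes from 70° through about 85° at the top of the barrier to 97°. How far has C4-H1 come? C4-H1 is 1.16 Å in the final form. No length is given for C4-H1 in the transition state, where the method is less certain. I turn to C7, which stays on the metal. Rh1-C7 is 2.17 Å at the top of the barrier and 2.09 Å in the final form. C7-C4 is 1.38 Å in the starting form, 1.42 Å at the top of the barrier and 1.50 Å in the final form. The phosphorus atoms come next. Rh1-P5 goes from 2.38 Å through 2.34 Å at the top of the barrier to 2.23 Å. In the starting form Rh1-P3 is 2.27 Å, at the top of the barrier 2.30 Å, in the final form 2.35 Å.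

Last I take the energies. OrbMol v2 aims to copy ωB97M-V/def2-TZVPD; a small network taught at that level on like steps corrected the electronic energies. Electronic energies hold no zero-point energy, while a hydrogen moves in this step. Gas-phase electronic energy is meant, measured from the starting minimum. I find an activation barrier of 3.0 kcal/mol. A single starting conformer lies behind the barrier. I close the walk at the end of the step. Counted from the start, the final form is 3.8 kcal/mol lower.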